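`O=[S:8]1(=O)[CH2:6][CH:2]=[CH:1][C@@H:3]1c1ccc(C(F)(F)F)cc1>>O=[S:8]=O.FC(F)(F)c1ccc(/[CH:3]=[CH:1]\[CH:2]=[CH2:6])cc1`

`O=[S:8]1(=O)[CH2:6][CH:2]=[CH:1][C@H:3]1F>>O=[S:8]=O.F/[CH:3]=[CH:1]\[CH:2]=[CH2:6]`

Each of the two reactions drawn here, read from left to right, is a cheletropic loss of sulfur dioxide from a 3-sulfolene to a diene.

The single change between the two structures is the group on C3: the 4-(trifluoromethyl)phenyl member carries a 4-(trifluoromethyl)phenyl ring there, and the fluoro member carries a fluorine atom. Each reactant is a five-membered cyclic sulfone with one carbon-carbon double bond in its ring. Around that ring, the sulfur S8, which bears two oxygens, is bonded to the methylene carbon C6 and to C3; C6 is joined to C2, C2 is double-bonded to C1, and C1 is joined to C3. Besides the varied group, C3 bears one hydrogen and is a stereocentre.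

In both reactions two bonds break, C6-S8 and C3-S8, and no new bond between atoms forms as drawn. C6-C2 rises to a double bond, C1-C3 rises to a double bond, and C2-C1 drops to a single bond. The varied group therefore sits directly on a reacting atom: C3 loses its bond to S8 and keeps the group. C6, the other atom that loses a bond to S8, bears hydrogens alone. The products are sulfur dioxide, the same molecule from both members, and an open-chain diene whose four carbons run C3, C1, C2, C6, drawn with the varied group and C2 cis across C1-C3.

The numbers compared are electronic energies in the gas phase; at 1.0 kcal/mol or less a gap counts as too close to call; both members' barriers are counted from the reactant at its lowest located minimum; no structure is optimised anew for either level: the geometries are those of B3LYP-D3(BJ)/def2-SVP.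

The 4-(trifluoromethyl)phenyl member's barrier stands at 20.2 kcal/mol and the fluoro member's at 17.2 kcal/mol at B3LYP/def2-SVP: the fluoro member has the lower one, by 3.0 kcal/mol.

The barriers at B3LYP-D3(BJ)/def2-SVP are 19.4 kcal/mol for the 4-(trifluoromethyl)phenyl member and 17.5 kcal/mol for the fluoro member; the gap is 1.9 kcal/mol, and the lower barrier is the fluoro member's.

The barriers move by -0.8 kcal/mol for the 4-(trifluoromethyl)phenyl member and by +0.3 kcal/mol for the fluoro member between B3LYP/def2-SVP and B3LYP-D3(BJ)/def2-SVP: the gap (the fluoro member's barrier less the 4-(trifluoromethyl)phenyl member's) goes from -3.0 kcal/mol to -1.9 kcal/mol and so moves by 1.1 kcal/mol.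

Taking the counted pairs of the class together, 397 pairs of 293 reactions, the sizes of the moves have these medians: 0.7 kcal/mol for a barrier, 0.5 kcal/mol for a gap; for eight of ten gaps the move is 1.1 kcal/mol or less; counted over the 246 pairs whose gap is called at B3LYP/def2-SVP: the same order at B3LYP-D3(BJ)/def2-SVP in 192, the other order in none, too close to call in 54; the count holds this pair too.

As for a further pair of this class, the estimate of the gap at B3LYP-D3(BJ)/def2-SVP is the gap at B3LYP/def2-SVP, to within 1.1 kcal/mol in eight cases of ten; a single barrier moves further, though by less than twice as much: 0.7 kcal/mol in the median against 0.5 kcal/mol; how true either level is lies outside these numbers.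

With 1.1 kcal/mol, the move of this pair's gap lies within the 1.1 kcal/mol that eight of ten keep; and the order stands: the lower barrier is the fluoro member's at B3LYP/def2-SVP and at B3LYP-D3(BJ)/def2-SVP.

How often such an estimate holds was counted on some computed cases of the class; for further cases it may hold less often.

The barriers are better taken from ωB97M-V/def2-TZVP, which on the same geometries gives 34.7 kcal/mol for the 4-(trifluoromethyl)phenyl member and 31.9 kcal/mol for the fluoro member.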